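I start with what hangs on the atoms that matter in this drawing: `CC(C)(C)[C@@H:2]1[CH:4]=[CH:9][CH2:8][S:7]1(=O)=O>>CC(C)(C)/[CH:2]=[CH:4]\[CH:9]=[CH2:8].O=[S:7]=O`. C2 carries a tert-butyl group and one hydrogen, and it is a stereocentre. On the other side of the sulfur stands C8, a plain methylene with two hydrogens and no substituent. S7 sits between these two carbons and carries two doubly bonded oxygens, which makes it a sulfone sulfur. C4 stands next to C2, and C9 stands next to C8. C4 and C9 each carry one hydrogen, and they are joined by the double bond of the ring. The atoms C2, C4, C9, C8 and S7 make up a five-membered ring, and the reactant `CC(C)(C)[C@@H:2]1[CH:4]=[CH:9][CH2:8][S:7]1(=O)=O` holds nothing beyond that ring, its two oxygens, its hydrogens and the tert-butyl group. So the two carbons attached to sulfur differ as drawn: C2 bears the substituent, and C8 bears none.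

The step drawn here, read from left to right, is a cheletropic loss of sulfur dioxide from a 3-sulfolene to a diene.

Now I go through the bonds one at a time. Two bonds break, C2-S7 and C8-S7, and both of them end at the sulfur. That takes S7 out of the ring with its two oxygens still on it, and it leaves as `O=S=O`. Nothing new is joined here: the chain C2, C4, C9, C8 is already connected in the reactant and stays connected in the product. What changes along that chain is where the double bonds stand. C2-C4 rises to a double bond. C9-C8 rises to a double bond. C4-C9 drops to a single bond. The organic product is the diene `[CH2:8]=[CH:9]/[CH:4]=[CH:2]\C(C)(C)C`. The tert-butyl group stays on C2, which is now a doubly bonded carbon with one hydrogen, so the stereocentre of the reactant is gone. C8 has become the methylene end of the diene. As drawn, the tert-butyl group and C9 stand cis across the new double bond between C2 and C4.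

At B3LYP-D3(BJ)/def2-SVP in the gas phase: electronic energies, counted from the minimum at the reactant end of the path; a bond's progress is the share made of its change in Wiberg bond order between the path's two ends.

This step's barrier is 27.0 kcal/mol and its reaction energy +8.3 kcal/mol.

The saddle point in numbers: C2-S7 2.45 Å (bond order 0.28) and C8-S7 2.34 Å (bond order 0.33).

On the mean the two breaking bonds have come 60% of their way at the saddle point; the 408 steps of its class computed alike show a median of 54%, eight of ten between 50% and 58%: this step lies over the upper end of that span.

Cut in two at their median reaction energy, +1.1 kcal/mol, these steps stand so: the half with the lower reaction energies has its saddle points at a median of 54%, the other half at 55%: within a point of each other: in this class the two halves do not part; this step is of the half with the higher reaction energies.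

Three classes, computed alike and ordered by their median reaction energies, each with that median and, behind it, the median of how far the bonds have come at its saddle points: an intramolecular Diels-Alder reaction, 166 steps: -36.3 kcal/mol, 35%; a 1,3-dipolar cycloaddition of a diazo compound to an alkene, 657 steps: -23.3 kcal/mol, 34%; this step's class, 408 steps: +1.1 kcal/mol, 54%.

Within 4 points of the median of this step's class: there lie eight of ten or more of its steps, and so much a next step of the class has to allow for. On the same geometries the more reliable ωB97M-V/def2-TZVP gives this step a barrier of 42.0 kcal/mol. For steps of this kind ωB97M-V/def2-TZVP puts the reaction energy about 13 kcal/mol higher than B3LYP-D3(BJ)/def2-SVP does, which would make it about +21 kcal/mol for this step. At ωB97M-V/def2-TZVP the median reaction energy for this step's class would be about +14 kcal/mol in place of +1.1 kcal/mol. At ωB97M-V/def2-TZVP the median reaction energy for the 1,3-dipolar cycloaddition of a diazo compound to an alkene would be about -31 kcal/mol in place of -23.3 kcal/mol.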